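`FC(F)(F)[C:5](c1ccc(C2CCCCC2)s1)=[O:4].[RuH:1]1<-2<-3<-4<-5<-6(<-[NH:6](C)CC[O]1)<-[cH]1[cH]2[cH]6[cH]5[cH]4[cH]31`

Next to Ru1 sit a hydride, H1, and the amine nitrogen N6, which carries the proton H6, and the partner is a ketone, O4-C5, with a trifluoromethyl group and a cyclohexylthienyl ring on C5: `FC(F)(F)[C:5](c1ccc(C2CCCCC2)s1)=[O:4].[RuH:1]1<-2<-3<-4<-5<-6(<-[NH:6](C)CC[O]1)<-[cH]1[cH]2[cH]6[cH]5[cH]4[cH]31>>FC(F)(F)[C@@H:5](c1ccc(C2CCCCC2)s1)[OH:4].[Ru:1]<-1<-2<-3<-4<-56([N:6](CC[O]6)C)<-[cH]6[cH]1[cH]2[cH]3[cH]5[cH]46`. The ligands on Ru1 at the start include benzene and an amino alkoxide. What happens here is a transfer of two hydrogens, one from ruthenium and one from nitrogen, to a carbonyl group. By the drawing, C5-H1 and O4-H6 form while Ru1-H1 and N6-H6 break. The origin of the structures and energies is a neural network potential named OrbMol v2. At the start and at the end the two drawn molecules make up a single complex. In the product form C5 is a new stereocentre, holding the trifluoromethyl group, the thienyl ring, the former H1 and O4. This is one step of the cycle, from a complex taken as formed. In the arrangement computed, the aromatic ring on C5 points away from the ring ligand of Ru1.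

The forecaster saw the structures, the type of step, the method and a remark on the start, and no number. The forecaster reasoned that the hydride and the amine proton stood side by side, ready for the ketone to take them across O4-C5 while staying off the metal. It judged that the benzene ring and the alkoxide arm pushed electrons onto the metal and made H1 strongly hydridic. It reasoned that the trifluoromethyl group drained C5 and made this ketone far hungrier for a hydride than an ordinary aryl ketone, while the thiophene ring gave back only a little and the cyclohexyl group sat too far off to matter. It expected O4 to start out hydrogen-bonded to the proton on N6, with C5 already near H1, and it therefore looked for a small climb from that bound minimum. It judged that the aromatic ring on C5 paid only a mild penalty in its arrangement, though it gave up any attractive contact between the rings. It expected an early, concerted but uneven saddle point, with the hydride leading, the proton following and Ru1-H1 only a little stretched. It reasoned that N6 and the alkoxide arm would feed the unsaturated metal afterwards, and that swapping a destabilised carbonyl for a strong carbon-hydrogen bond, with the alcohol possibly still hydrogen-bonded to N6, gave a clear downhill drive.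

OrbMol v2 approximates ωB97M-V/def2-TZVPD, and a small network trained at that level on like steps corrected its electronic energies. The note turns now to the energies of the reactant form, the transition state and the product form. The measure is gas-phase electronic energy, from the starting minimum. The hydride and the proton cross a barrier of 7.3 kcal/mol. Only one starting conformer and arrangement of the partners was followed. Counted from the start, the final form is 4.8 kcal/mol lower, and the profile also gives 12.1 kcal/mol for the reverse step. On the barrier the forecaster named 6.0 kcal/mol, which is 1.3 kcal/mol too low. The guess for the end minus the start, -10.0 kcal/mol, ended up 5.2 kcal/mol too low. Zero-point energy is left out of the electronic energies, and a hydrogen moves in this step.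

Take the hydride first: C5-H1 is 1.49 Å at the saddle, and at the transition state Ru1-H1 is 1.72 Å. Then the proton: at the saddle point N6-H6 is 1.03 Å, and O4-H6 is 1.76 Å in the transition state. At this saddle point the hydride is the atom that moves, and the proton remains on nitrogen. The guess for C5-H1 at the saddle, 1.70 Å, ended up 0.21 Å too long. On Ru1-H1 at the saddle point the forecaster said 1.69 Å, which is 0.03 Å too short. Ru1-N6 is 2.15 Å at the transition state, and O4-C5 is 1.25 Å at the saddle point. Two angles complete the picture: the angle Ru1-H1-C5 is 154° at the transition state, and the angle N6-H6-O4 is 160° in the transition structure. A stop on the way, at an ion pair in which only the hydride has moved, is not ruled out by this method, and it would mean a second saddle point. Bond lengths at the start and the end are left out, as too few were checked.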